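Which bonds does the step below make and break, what stands at its reacting atoms, and how far does its result carry to a further step of its class?

The bonds to be made and broken in `N#Cc1ccc([C:8]2([N+:1](=[O:6])[O-:3])CC[CH2:5]2)cc1>>N#Cc1ccc([C:8]2=[CH:5]CC2)cc1.[N:1](=[O:6])[OH:3]` are H5-O3, which forms, and H5-C5 and C8-N1, which break. As drawn, from left to right, this step is a five-centre loss of nitrous acid from a nitroalkane.

The reactant, `N#Cc1ccc([C:8]2([N+:1](=[O:6])[O-:3])CC[CH2:5]2)cc1`, is a cyclobutane. One of its four ring carbons, C8, bears two groups: a nitro group, bound through N1, and a benzene ring that carries a cyano group at the position para to C8. C8 has no hydrogen as drawn. Next to it in the ring stands C5, a methylene carbon that holds H5 and one further hydrogen. The nitro group consists of N1 with a formal positive charge, O6 doubly bonded to N1, and O3 singly bonded to N1 with a formal negative charge.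

The reacting atoms stand in one chain as drawn: H5 on C5, C5 on C8, C8 on N1, N1 on O3. H5 passes from C5 to O3, and N1 leaves C8 with both oxygens. C5-C8 rises to a double bond.

The product side holds two separate neutral molecules. One is `N#Cc1ccc([C:8]2=[CH:5]CC2)cc1`, a cyclobutene in which C8 bears the benzene ring and C5 has one hydrogen. The other is nitrous acid, `[O:6]=[N:1][OH:3]`, in which the former H5 is bonded to O3, O3 is singly bonded to N1, and N1 is doubly bonded to O6.

Each reaction energy is taken between the separate, relaxed molecules of the two sides; the two levels differ in how the energy is computed, not in the structures: the geometries are those of B3LYP-D3(BJ)/def2-SVP; all energies are electronic energies in the gas phase. This step's reaction energy is 19.6 kcal/mol at M06-2X/def2-TZVP and 20.3 kcal/mol at ωB97M-V/def2-TZVP: the reaction energy shifts by +0.7 kcal/mol. Within the class, over 94 counted steps, the median shift is -0.6 kcal/mol, with eight of ten between -0.9 kcal/mol and -0.1 kcal/mol; not among those counted, this step lies over that span. As to a further step of the class, take 0.6 kcal/mol off the value at M06-2X/def2-TZVP, and the result estimates that step's reaction energy at ωB97M-V/def2-TZVP; 0.5 kcal/mol is the margin, as far as that span reaches from the median; it is the shift's spread that the margin measures: how near either level comes to the true value is another matter; the margin, 0.5 kcal/mol, is more than half of the median's 0.6 kcal/mol: the rule tells which way the reaction energy shifts rather than by how much. Worked on this step, 19.6 kcal/mol less 0.6 kcal/mol makes 19.0 kcal/mol, where ωB97M-V/def2-TZVP gives 20.3 kcal/mol, 1.3 kcal/mol away, outside the margin; the rule aside, only 0.7 kcal/mol separates the value at M06-2X/def2-TZVP from the value at ωB97M-V/def2-TZVP: the estimate lies further off than that.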